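In the reactant, `Clc1cccc(C(c2cccc(Cl)c2)[S@H+:4][SiH2-:5])c1`, S4 carries a formal positive charge and three substituents: H4, Si5 and a carbon that bears two chlorophenyl rings. Si5 carries a formal negative charge and two further hydrogens besides H4's future place on it. The step as a whole is drawn as `Clc1cccc(C(c2cccc(Cl)c2)[S@H+:4][SiH2-:5])c1>>Clc1cccc(C(c2cccc(Cl)c2)[S:4][SiH3:5])c1`.

As drawn, from left to right, this step is a shift of a hydrogen from sulfur to silicon in the Lewis adduct of a silylene with a single thiol molecule, the second half of the insertion into the S-H bond, computed in the gas phase.

Read from the drawing, one bond has to form, Si5-H4, and one has to break, S4-H4. The product shows neither formal charge. Several questions are open at this stage. How far does H4 stand from each heavy atom at the saddle point? Which of the two bonds has come further there? Which heavy atom gives up electrons on the way? How high is the barrier, and where does the step end?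

Bonded to S4, H4 begins with an S4-H4 distance of 1.35 Å at the reactant end of the path. The saddle point shows lengths of 1.68 Å for Si5-H4 and 1.59 Å for S4-H4 at the transition state, and the hydrogen arrives on silicon with an Si5-H4 distance of 1.49 Å at the product end of the path.

To follow the progress of each bond, a convention is needed: by bond order is meant the Wiberg bond order in the IAO basis, by charge the IAO charge, at B3LYP-D3(BJ)/def2-SVP. In the calculation, Si5-H4 stands at 54% of its change in bond order at the transition state, and S4-H4 stands at 53% of its change in bond order. Put as a comparison, at the transition state, Si5-H4 and S4-H4 are about equally far along. For the position on the path, the transition state is central, and along the path the bonds change in one stage.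

Now the electrons. Si5 and S4 begin with a charge of -0.07 e on Si5 at the reactant end of the path and a charge of 0.21 e on S4. At the saddle point they carry a charge of 0.16 e on Si5 at the transition state and a charge of -0.02 e on S4.

The energies remain, and they need their own convention: unless something else is named, an energy here is a free energy (low modes after Grimme, 1 M) at M06-2X/def2-TZVP on geometries from B3LYP-D3(BJ)/def2-SVP in the gas phase and a barrier is counted from the minimum at the reactant end of the path. The climb to the saddle point comes out as a barrier of 14.6 kcal/mol above the minimum at the reactant end of the path, in free energy (low modes after Grimme, 1 M) at M06-2X/def2-TZVP//B3LYP-D3(BJ)/def2-SVP in the gas phase.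

The step closes with a reaction energy that comes to -46.2 kcal/mol between the minima at the two ends of the path, in free energy (low modes after Grimme, 1 M) at M06-2X/def2-TZVP//B3LYP-D3(BJ)/def2-SVP in the gas phase.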